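In `CC[C:6](C)=[N+:7]=[N-:9].CO[C:2]#[CH:1]>>CC[C@:6]1(C)[N:7]=[N:9][CH:1]=[C:2]1OC`, two bonds have to be made, C6-C2 and N9-C1, and two others give up bond order as drawn, C6-N7 and C2-C1. The step drawn here, read from left to right, is a 1,3-dipolar cycloaddition of a diazo compound to an alkyne. The diazo compound `CC[C:6](C)=[N+:7]=[N-:9]` carries its diazo unit on C6, a carbon that also bears a methyl group and an ethyl group. C6 is doubly bonded to N7, which has a formal positive charge, and N7 is bonded to the terminal nitrogen N9, which has a formal negative charge. The alkyne `CO[C:2]#[CH:1]` has a triple bond between C1 and C2. C1 is the terminal carbon and bears one hydrogen; C2 bears a methoxy group, attached through its oxygen. The new bonds join the two molecules in one particular sense: C6 of the diazo compound bonds to the methoxy-bearing C2, and the terminal nitrogen N9 bonds to the hydrogen-bearing C1. C6-N7 drops to a single bond, and C2-C1 drops from a triple to a double bond. At the saddle point the reacting atoms C6, N7, N9, C1 and C2 form a ring of five atoms. The product `CC[C@:6]1(C)[N:7]=[N:9][CH:1]=[C:2]1OC` holds a ring of five atoms, closed by C6-C2 and N9-C1, and the formal charges of the diazo unit are gone. C6 now bears four different groups, the methyl group, the ethyl group, N7 and C2, and is a stereocentre, drawn in one configuration. Gas phase, electronic energies, barriers from the separated molecules; the geometries come from B3LYP-D3(BJ)/def2-SVP. From M06-2X/def2-TZVP to ωB97M-V/def2-TZVP this step's barrier goes from 11.7 kcal/mol to 9.9 kcal/mol: by -1.8 kcal/mol. Among the 226 steps of its class computed alike the median move is -1.9 kcal/mol; between -2.4 kcal/mol and -1.4 kcal/mol lie eight of ten: this step lies inside that span. A next step of this class computed alike: its barrier at M06-2X/def2-TZVP plus the class's median, give or take 0.5 kcal/mol, is what to expect at ωB97M-V/def2-TZVP: it held in eight of ten or more of these steps. For this step too the sum came within the allowance: 9.8 kcal/mol, 0.1 kcal/mol from its barrier at ωB97M-V/def2-TZVP.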